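Read the drawing, and nothing beyond it: `C1(NC(=C([C:8]#[CH:5])[C@H](C=1C(=O)C)c1sccc1)SCC(=O)c1ccccc1)C.[N:3](C1CCCCC1)=[N+:7]=[N-:4]>>c1(cccs1)[C@@H]1C([c:8]2[n:4][n:7][n:3]([cH:5]2)C2CCCCC2)=C(NC(C)=C1C(=O)C)SCC(=O)c1ccccc1`. C5 is the alkyne's terminal carbon and carries a hydrogen. C8 is bonded to a ring carbon. That ring has six members, one of them a nitrogen bearing a hydrogen. The ring carbon that holds the alkyne has two neighbours in the ring: a carbon with a sulfur chain carrying a phenyl ketone, and a saturated carbon with a thiophene ring. On the azide, N3 bears the cyclohexyl ring, N7 is the central nitrogen with the formal plus charge, and N4 is the terminal nitrogen with the formal minus charge. The neural network potential OrbMol v2 supplied both energies and geometries. The potential imitates ωB97M-V/def2-TZVPD. A small network taught on similar steps at the potential's target DFT level corrected geometries and energies alike.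

Read left to right, the step is a cycloaddition of an azide to a terminal alkyne that gives the 1,4-triazole. Two bonds form: C5-N3 and C8-N4. What has to be known about them? Are the two equally long at the saddle point, or is one the shorter? C5-N3 in the transition state, 2.07 Å, is shorter than C8-N4, 2.23 Å. For scale, the computation gives C5-N3 at 1.35 Å at the product end of the path and a C8-N4 distance of 1.36 Å at the product end of the path.

A distance is one measure, and a sceptic asks for a second. In what follows, Wiberg bond orders and charges are from GFN2-xTB. The two new contacts show C5-N3 with a bond order of 0.30 at the saddle and C8-N4 with a bond order of 0.23. The drawing gives C5-C8 as a triple bond, and N3-N7 and N7-N4 as double bonds. What do these look like at the transition state? The optimised structure has C5-C8 with a bond order of 2.49, N3-N7 with a bond order of 1.46 and N7-N4 with a bond order of 2.11.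

Now the energy: how high does the barrier lie? Energies are gas-phase electronic energy, measured from the separate molecules. The saddle point comes out with a 19.6 kcal/mol barrier. And how do the two sides of the equation compare? The calculation returns a -73.8 kcal/mol reaction energy between the separate, relaxed molecules of both sides. A single initial conformer stands behind the barrier.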